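Let us put the step on the board, `O=C1CC/[N+:1](=[CH:9]/c2ccc(F)cc2)[N-:4]1.C[CH:7]=[O:8]>>C[C@@H:7]1[N:4]2C(=O)CC[N:1]2[C@H:9](c2ccc(F)cc2)[O:8]1`, and name the bonds it has to change. C9-O8 forms, and N4-C7 forms. C9-N1 drops to a single bond, and O8-C7 drops to a single bond. In the drawing, N1 carries the positive formal charge and N4 the negative one, while C9 bears the fluorinated phenyl ring and C7 bears the methyl group. The product as drawn has two five-membered rings sharing a nitrogen-nitrogen bond, and it has no formal charges left.

The step drawn here, read from left to right, is a 1,3-dipolar cycloaddition of an azomethine imine to a carbonyl group.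

The saddle point on our board is the exo one. How high does it stand? And when a colleague quotes the barrier of this saddle point, which number is meant, in which kind of energy and at which level?

What follows is electronic energy at ωB97M-V/def2-TZVP on geometries from B3LYP-D3(BJ)/def2-SVP in the gas phase, with each barrier counted from the separated molecules, wherever nothing else is named. For this saddle point the calculation finds a 6.7 kcal/mol barrier at ωB97M-V/def2-TZVP//B3LYP-D3(BJ)/def2-SVP in the gas phase, in electronic energy, above the separated molecules.

Now we walk through the kinds of energy, starting from that bare electronic value. Zero-point energy comes in next, and we write down an 8.8 kcal/mol barrier at ωB97M-V/def2-TZVP//B3LYP-D3(BJ)/def2-SVP in the gas phase, in electronic energy with zero-point energy, above the separated molecules.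

The enthalpy of activation is the heat that has to go in at constant pressure to bring the starting molecules to the saddle point. For that quantity the board carries a 7.8 kcal/mol barrier at ωB97M-V/def2-TZVP//B3LYP-D3(BJ)/def2-SVP in the gas phase, in enthalpy, above the separated molecules.

Passing to free energy, we reach a 22.2 kcal/mol barrier at ωB97M-V/def2-TZVP//B3LYP-D3(BJ)/def2-SVP in the gas phase, in free energy (harmonic, 1 atm), above the separated molecules. The low modes get their own treatment next, and that gives us a 22.4 kcal/mol barrier at ωB97M-V/def2-TZVP//B3LYP-D3(BJ)/def2-SVP in the gas phase, in free energy (low modes after Grimme, 1 atm), above the separated molecules. The standard state is the remaining choice. Changing it, we arrive at a 20.3 kcal/mol barrier at ωB97M-V/def2-TZVP//B3LYP-D3(BJ)/def2-SVP in the gas phase, in free energy (harmonic, 1 M), above the separated molecules. With the low modes treated as before, the entry is a 20.5 kcal/mol barrier at ωB97M-V/def2-TZVP//B3LYP-D3(BJ)/def2-SVP in the gas phase, in free energy (low modes after Grimme, 1 M), above the separated molecules.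

Now we leave the geometries alone and ask what other levels make of the same structures. The barrier in electronic energy above the separated molecules in the gas phase, always with the saddle point and the minima on both sides as optimised at B3LYP-D3(BJ)/def2-SVP, comes to 7.1 kcal/mol at B3LYP-D3(BJ)/def2-SVP, 7.1 kcal/mol at M06-2X/6-311+G(d,p), 5.8 kcal/mol at ωB97X-D/def2-SVP and 6.7 kcal/mol at ωB97M-V/def2-TZVP.

What does each of the other levels do against the level of the geometries? For the first of our two comparisons, in electronic energy in the gas phase, the change from B3LYP-D3(BJ)/def2-SVP to M06-2X/6-311+G(d,p)//B3LYP-D3(BJ)/def2-SVP moves the barrier, counted from the separated molecules, by 0.0 kcal/mol: the two values count as about the same. For the second, in electronic energy in the gas phase, the change from B3LYP-D3(BJ)/def2-SVP to ωB97X-D/def2-SVP//B3LYP-D3(BJ)/def2-SVP lowers the barrier, counted from the separated molecules, by 1.3 kcal/mol.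

Where does the step lead? The step has a -6.8 kcal/mol reaction energy at B3LYP-D3(BJ)/def2-SVP in the gas phase, in electronic energy, between the minima at the two ends of the path. Our board ends with a -14.5 kcal/mol reaction energy at ωB97M-V/def2-TZVP//B3LYP-D3(BJ)/def2-SVP in the gas phase, in electronic energy, between the minima at the two ends of the path.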